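Which bonds must be made, and which broken, in `C1C[N+:7]([O-:3])=[CH:5]C1.COC(=O)[C:4](C(F)(F)F)=[O:8]>>COC(=O)[C@@:4]1(C(F)(F)F)[O:3][N:7]2CCC[C@@H:5]2[O:8]1`?

The step drawn here, read from left to right, is a 1,3-dipolar cycloaddition of a nitrone to a carbonyl group.

Two bonds form: C5-O8 and O3-C4. C5-N7 drops to a single bond, and O8-C4 drops to a single bond. Neither molecule parts with an atom, and the product contains every atom of both reactants.

What is the molecule on the left of the plus sign? It is a nitrone built on a ring of five atoms: N7, C5 and three methylene groups. C5 bears one hydrogen and is double-bonded to N7. N7 has a positive formal charge, and O3, the oxygen outside the ring on N7, has a negative one.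

What is its partner? It is an open-chain molecule with two neighbouring carbonyl groups. C4 is double-bonded to O8 and carries a trifluoromethyl group and a methyl ester group.

What stands on the right of the arrow? The product is a neutral molecule with two rings that share N7 and C5. The new ring has five atoms: C4, O3, N7, C5 and O8.

What does each reacting carbon carry in the product? C4 has four single bonds, to O3, to O8, to the trifluoromethyl group and to the ester group. C5 has single bonds to N7, to O8, to a methylene group of the old ring and to its hydrogen. Both carbons are drawn with a defined configuration.

The energies are electronic, in the gas phase; reaction energies are differences between the separate, relaxed molecules of the two sides; only the level of the energy changes: the geometries are those of B3LYP-D3(BJ)/def2-SVP. The reaction energy of this step is -26.0 kcal/mol at B3LYP-D3(BJ)/def2-SVP, -29.9 kcal/mol at ωB97M-V/def2-TZVP, a shift of -3.9 kcal/mol. Within the class, over 36 counted steps, the median shift is -4.2 kcal/mol, with eight of ten between -6.9 kcal/mol and -3.0 kcal/mol; this step is among those counted and lies inside that span. For a further step in this class, take 4.2 kcal/mol off the value at B3LYP-D3(BJ)/def2-SVP, and the result estimates its reaction energy at ωB97M-V/def2-TZVP, with a margin of 2.7 kcal/mol (how far the span above reaches from its median); it is the shift's spread that the margin measures: how near either level comes to the true value is another matter. On this step: -26.0 kcal/mol less 4.2 kcal/mol gives -30.2 kcal/mol; the calculation at ωB97M-V/def2-TZVP has -29.9 kcal/mol; the difference, 0.3 kcal/mol, is inside the margin.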